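Phenyl member: `c1ccc([C:6]([CH:5]=[C:8]=[O:3])=[O:10])cc1.C[C:9](CC(F)F)=[O:7]>>C[C@:9]1(CC(F)F)[O:10][C:6](c2ccccc2)=[CH:5][C:8](=[O:3])[O:7]1`

Trifluoromethyl member: `FC(F)(F)[C:6]([CH:5]=[C:8]=[O:3])=[O:10].C[C:9](CC(F)F)=[O:7]>>C[C@:9]1(CC(F)F)[O:10][C:6](C(F)(F)F)=[CH:5][C:8](=[O:3])[O:7]1`

The pair shown is made of two reactions of a single class: from left to right as drawn, a [4+2] cycloaddition of an alpha-oxoketene with a carbonyl compound to a 1,3-dioxin-4-one each time.

The single change between the two: the group on C6 is a phenyl group in the phenyl member and a trifluoromethyl group in the trifluoromethyl member. Left-hand side, each time: two separate molecules. One is the ketene, where C6 carries the varied group and a double bond to O10 and is joined to C5; C5 has a double bond to C8, and C8 has a double bond to O3. The other is the ketone partner, shared by both members: C9 has a double bond to O7 and carries a methyl group and a difluoroethyl group. Right-hand side, each time: one molecule, a six-membered ring running C9, O10, C6, C5, C8, O7. O10-C9 is a new bond and C8-O7 is a new bond. What is gone is three double bonds of the left-hand side: O10-C6 drops to a single bond, C5-C8 drops to a single bond and C9-O7 drops to a single bond. C6-C5 rises to a double bond. On both sides the varied group sits directly on C6, an atom whose bonds change. It stands one atom away from O10, which takes up the new bond to C9.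

Reactants and products keep their gas-phase structures, and the solvent model is applied to these in a single-point calculation; for both members the reaction energy is taken between the separate, relaxed molecules of the two sides, right-hand side less left-hand side; the reaction energies compared are electronic ones, from the single level B3LYP-D3(BJ)/def2-SVP; lower means further towards the negative; at 1.0 kcal/mol or less apart, two reaction energies are too close to call. The reaction energies in the gas phase are -31.7 kcal/mol (the phenyl member) and -30.3 kcal/mol (the trifluoromethyl member); the phenyl member's reaction energy is the lower of the two, by 1.4 kcal/mol. In a conductor-like polarizable continuum model of toluene, -30.0 kcal/mol is computed as the reaction energy of the phenyl member, -28.4 kcal/mol as that of the trifluoromethyl member; the two differ by 1.6 kcal/mol, with the phenyl member the lower. The difference, the trifluoromethyl member's reaction energy less the phenyl member's, is what a formal exchange would cost or give: the trifluoromethyl member's reaction forwards together with the phenyl member's backwards. As the medium changes, the phenyl member's reaction energy shifts by +1.7 kcal/mol, the trifluoromethyl member's by +1.9 kcal/mol: the difference goes from +1.4 kcal/mol to +1.6 kcal/mol, a change of 0.2 kcal/mol. The count for this class covers 824 pairs built from 468 reactions: this change of medium shifts a reaction energy by 0.9 kcal/mol and the difference within a pair by 0.3 kcal/mol, median sizes; in eight pairs out of ten the difference changes by at most 0.6 kcal/mol; for the 551 pairs that can be ranked in the gas phase, the ranking in the conductor-like model of toluene is the same in 524, reversed in none and too close to call in 27; this pair is part of that count. In the case of one more pair from this class, the difference in the gas phase is kept as the estimate in the conductor-like model of toluene, with 0.6 kcal/mol either way covering eight cases out of ten; of the 551 ranked pairs the ranking survives in 524; the 0.3 kcal/mol of a difference compares with 0.9 kcal/mol for a reaction energy on its own: at least double; agreement between the two settings is counted; the accuracy of the continuum model is a separate matter. This pair's own difference changes by 0.2 kcal/mol between the two settings, within the rule's 0.6 kcal/mol; and the phenyl member keeps the lower reaction energy from the gas phase to the conductor-like model of toluene.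

How often such an estimate holds was counted on some computed cases of the class; for further cases it may hold less often.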